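`CC(C)C[C:9](=[O:3])[SiH3:4]`

At the carbonyl carbon C9 of `CC(C)C[C:9](=[O:3])[SiH3:4]` sit three groups: the oxygen O3, joined by a double bond; a silyl group, attached through Si4; and a methylene carbon, itself attached to a carbon that bears two methyl groups. The product as drawn is `CC(C)C[C:9][O:3][SiH3:4]`. The step drawn here, read from left to right, is a 1,2-shift of silicon from carbon to oxygen in an acylsilane. The reactant is a neutral molecule, and the drawing places a formal charge on none of its atoms. O3 is a terminal oxygen, bonded to C9 alone. Si4 carries three hydrogens and has C9 as its fourth neighbour. The molecule holds five carbon atoms, one oxygen and one silicon, and the product is drawn with the same atoms and the same number of hydrogens, so the two structures are isomers. Three bonds between the labelled atoms change. The Si4-C9 bond breaks and the Si4-O3 bond forms, so the silyl group stays within the molecule and its point of attachment passes from carbon to oxygen. C9-O3 drops to a single bond. The three hydrogens on Si4 stay on silicon, and the branched alkyl chain, with its link to C9 through the methylene carbon, is drawn alike on both sides of the arrow. New in the product is the silicon-oxygen link: O3 now bears two single bonds, one to C9 and one to Si4, and C9 has two neighbours, O3 and the methylene carbon, as a divalent carbene carbon. Electronic energies in the gas phase, barriers from the reactant at its lowest located minimum; both levels on geometries from B3LYP-D3(BJ)/def2-SVP. +0.8 kcal/mol: by so much this step's barrier moves from B3LYP/def2-SVP, 36.4 kcal/mol, to B3LYP-D3(BJ)/def2-SVP, 37.2 kcal/mol. The 77 steps of its class computed alike show +1.4 kcal/mol in the median for that change, eight of ten between +0.6 kcal/mol and +2.1 kcal/mol: this step lies inside that span. What to allow for on a next step of this class computed alike: 0.8 kcal/mol around the barrier at B3LYP/def2-SVP with the class's median added, as in eight of ten or more of these steps. On this step itself 36.4 kcal/mol with the median added gives 37.8 kcal/mol, 0.6 kcal/mol from the 37.2 kcal/mol at B3LYP-D3(BJ)/def2-SVP: within that allowance; without the median added the miss is 0.8 kcal/mol; this step is one of the 77 steps counted.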